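The question is how high the barrier of the step `c1coc([N+:7]#[C-:3])c1.CO[c:2]1[n:6][n:8][c:5](OC)[n:9][n:4]1>>CO[C@:2]12[C:3](=[N:7]c3ccco3)[C@:5](OC)([N:8]=[N:6]1)[N:9]=[N:4]2` lies, how long its two forming bonds are at the transition state, and what that transition state looks like.

The forecaster saw the two structures, the bonds that change, the level and the medium; it saw no number of the calculation. As drawn, from left to right, this step is a [4+1] cycloaddition of an isocyanide to a 1,2,4,5-tetrazine. Partner A is `[C-:3]#[N+:7]c1ccco1`, which bears C3 and N7, and partner B is `CO[c:2]1[n:6][n:8][c:5](OC)[n:9][n:4]1`, which bears C2, N4, C5, N6, N8 and N9.

Partner B is a ring of six atoms, four of them nitrogen. Its two carbons, C2 and C5, each bear a methoxy group. C2 is bonded to N4 and N6, and C5 is bonded to N8 and N9. The ring nitrogens come in pairs, N6 with N8 and N4 with N9. In partner A, N7 bears a furan ring and is joined to C3 by a triple bond. Two bonds form, C3-C2 and C3-C5, and no bond breaks. In the product C3 is bonded to both C2 and C5, so it bridges the old ring. N6 and N8 are joined by a double bond there, as are N4 and N9, and C3 and N7 are joined by a double bond.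

The forecaster reasoned that C3 would act as nucleophile and electrophile at once. It reasoned that the methoxy groups would make the ring less electron-poor, which should raise the barrier. It judged that loss of the ring's pi system and folding of the ring would cost energy. From these costs the forecaster inferred a figure for the barrier. The forecaster assumed that bonds forming in an addition of this kind would be long at the transition state. The forecaster reasoned that a tilted furan ring on N7 would leave a small difference between C3-C2 and C3-C5. It concluded that a ring only partly boat-shaped would mean a central transition state.

The energy of the climb is the first thing to settle. Unless something else is named, an energy here is an electronic energy at ωB97X-D/def2-TZVP on geometries from B3LYP-D3(BJ)/def2-SVP in the gas phase and a barrier is counted from the separated molecules. A first estimate of the climb is a barrier of 17.1 kcal/mol at B3LYP-D3(BJ)/def2-SVP in the gas phase, in electronic energy, above the separated molecules. The calculation then gives a barrier of 22.3 kcal/mol at ωB97X-D/def2-TZVP//B3LYP-D3(BJ)/def2-SVP in the gas phase, in electronic energy, above the separated molecules. The blind forecast of 21.0 kcal/mol for the barrier in electronic energy above the separated molecules at ωB97X-D/def2-TZVP//B3LYP-D3(BJ)/def2-SVP in the gas phase came out 1.3 kcal/mol too low, which counts as a hit. Between the two ends of the step stands a reaction energy of 2.0 kcal/mol at ωB97X-D/def2-TZVP//B3LYP-D3(BJ)/def2-SVP in the gas phase, in electronic energy, between the separate, relaxed molecules of the two sides.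

What does the climb consist of? Reshaping the two molecules is one part of it: the electronic distortion energy of partner B at B3LYP-D3(BJ)/def2-SVP in the gas phase, 33.8 kcal/mol, is larger than that of partner A, 0.2 kcal/mol. The 0.2 kcal/mol of electronic energy to distort partner A, the 33.8 kcal/mol of electronic energy to distort partner B and the electronic interaction energy of -16.9 kcal/mol between them add up to the barrier of 17.1 kcal/mol in electronic energy above the separated molecules at B3LYP-D3(BJ)/def2-SVP in the gas phase. As for the frontier orbitals, the gap from the HOMO of partner B to the LUMO of partner A at B3LYP-D3(BJ)/def2-SVP, 5.1 eV, is larger than the gap from the HOMO of partner A to the LUMO of partner B at B3LYP-D3(BJ)/def2-SVP, 4.0 eV.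

The geometry of the saddle point comes next. The optimised structure has C3-C2 measuring 1.99 Å at the transition state, and the forecast of 2.24 Å for C3-C2 came out 0.25 Å too long. The other new carbon-carbon bond shows C3-C5 measuring 1.99 Å, and the forecast of 2.30 Å for C3-C5 came out 0.31 Å too long. The path ends with C3-C2 measuring 1.57 Å at the product end of the path and C3-C5 measuring 1.59 Å.

Electrons and bond orders remain. Here the charges are IAO charges and the bond orders are of Wiberg's kind, in the IAO basis, at B3LYP-D3(BJ)/def2-SVP. Partner A has given up 0.16 e of charge at the transition state, and partner B has taken up 0.16 e of charge at the transition state. C3 starts with a charge of -0.08 e on C3 at the reactant end of the path and reaches a charge of 0.08 e on C3 at the transition state. For the new bonds, the bond order of C3-C2 at the transition state, 0.39, and that of C3-C5, 0.39, are about the same. Further bonds show an N4-N9 bond order of 1.56 at the transition state, an N8-N6 bond order of 1.64 and a C3-N7 bond order of 2.31. Along the path C3-C5 and C3-C2 change together, and along the path the bonds change in one stage. At the transition state, C3-C5 and C3-C2 are about equally far along. The two forming bonds have made 47% of their change in bond order on average at the transition state. On the place of the saddle point along the path: the blind forecast that the transition state would be central holds: this is a central transition state.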